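Let us start with what is drawn. The dipole is `CCOC(=O)[C:7]#[N+:5][O-:3]`: C7 carries an ethyl ester group, N5 sits in the middle with a formal positive charge, and O3 at the end has the negative one. The alkene is `COC[CH:1]=[CH2:9]`: C1 bears a methoxymethyl group and C9 is the plain methylene end. In the product `CCOC(=O)[C:7]1=[N:5][O:3][CH2:9][C@H:1]1COC` the bonds C7-C1 and O3-C9 are new bonds. C7-N5 drops to a double bond and C1-C9 drops to a single bond. The reacting atoms form a ring of five atoms at the transition state.

What would we say with only these drawings on the board? The forecaster reasoned that the ester on C7 should make the dipole more electrophilic toward an allyl ether. It thought that the methoxymethyl group would count for little electronically. The forecaster expected a barrier typical of nitrile oxide additions to simple alkenes, and it reasoned that the ester would take a little off. For the reaction energy, the forecaster argued that two pi bonds would be traded for two sigma bonds. It reasoned that the new ring should cost little, and it thought that the starting dipole would be poorly stabilised.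

Before any energy goes on the board we fix our convention: the level is ωB97M-V/def2-TZVP//B3LYP-D3(BJ)/def2-SVP in the gas phase and the energies are given in electronic energy, unless something else is named; a barrier is counted from the separated molecules. For the saddle point itself we write down a barrier of 10.4 kcal/mol in electronic energy above the separated molecules at ωB97M-V/def2-TZVP//B3LYP-D3(BJ)/def2-SVP in the gas phase. On the height of the climb, the blind forecast of 12.0 kcal/mol for the barrier in electronic energy above the separated molecules at ωB97M-V/def2-TZVP//B3LYP-D3(BJ)/def2-SVP in the gas phase came out 1.6 kcal/mol too high, which counts as a hit. The blind forecast of -44.0 kcal/mol for the reaction energy in electronic energy between the separate, relaxed molecules of the two sides at ωB97M-V/def2-TZVP//B3LYP-D3(BJ)/def2-SVP in the gas phase came out 9.4 kcal/mol too high.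

Now we walk the same saddle point through the kinds of energy. As the next entry, going from electronic energy to electronic energy with zero-point energy at B3LYP-D3(BJ)/def2-SVP in the gas phase moves the barrier, counted from the separated molecules, by 1.0 kcal/mol, which counts as about the same. One column on, going from electronic energy to enthalpy at B3LYP-D3(BJ)/def2-SVP in the gas phase moves the barrier, counted from the separated molecules, by 0.4 kcal/mol, which counts as about the same. Then comes the free energy, where going from electronic energy to free energy (harmonic, 1 atm) at B3LYP-D3(BJ)/def2-SVP in the gas phase raises the barrier, counted from the separated molecules, by 14.4 kcal/mol. With the low modes handled differently, the calculation has a barrier of 25.2 kcal/mol in free energy (low modes after Grimme, 1 atm) above the separated molecules at ωB97M-V/def2-TZVP//B3LYP-D3(BJ)/def2-SVP in the gas phase.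

What remains is the standard state. For a dissolved species the standard state of a free energy is a concentration of one mole per litre, where the gas convention uses a pressure of one atmosphere. In that convention the computed value for our step is a barrier of 22.9 kcal/mol in free energy (harmonic, 1 M) above the separated molecules at ωB97M-V/def2-TZVP//B3LYP-D3(BJ)/def2-SVP in the gas phase.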